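Reading `C=C/[CH:9]=[N+:5](/C)[O-:7].C/[N:1]=[CH:3]/CC(F)F>>C=C[C@H:9]1[N:5](C)[O:7][C@H:3](CC(F)F)[N:1]1C`, the bonds to make are C9-N1 and O7-C3: both form in this step. C9-N5 drops to a single bond, and so does N1-C3. N5 starts with a formal plus charge and O7 with a formal minus, and the drawn product carries neither. C9 keeps its vinyl group, C3 keeps its difluoroethyl chain, and N1 and N5 each keep a methyl group. The new ring runs C9, N5, O7, C3, N1, so a ring of five atoms closes. This path runs through the exo transition state.

The step drawn here, read from left to right, is a 1,3-dipolar cycloaddition of a nitrone to an imine.

Questions for my later self: how high does this saddle point stand above the separated molecules? How many values can one saddle point carry, and where does each lie once the kind of energy changes? Where does the step end up?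

Convention for these notes: here the level is ωB97M-V/def2-TZVP//B3LYP-D3(BJ)/def2-SVP in the gas phase, energies are told in electronic energy and a barrier is measured from the separated molecules, save where something else is named. Bare electronic energy is the place to start, and the calculation gives a barrier of 18.6 kcal/mol in electronic energy above the separated molecules at ωB97M-V/def2-TZVP//B3LYP-D3(BJ)/def2-SVP in the gas phase.

Now include zero-point energy: the same saddle point carries a barrier of 20.2 kcal/mol in electronic energy with zero-point energy above the separated molecules at ωB97M-V/def2-TZVP//B3LYP-D3(BJ)/def2-SVP in the gas phase. At B3LYP-D3(BJ)/def2-SVP in the gas phase, electronic energy with zero-point energy in place of electronic energy raises the barrier, counted from the separated molecules, by 1.6 kcal/mol.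

Enthalpy comes next, and here the saddle point has a barrier of 19.4 kcal/mol in enthalpy above the separated molecules at ωB97M-V/def2-TZVP//B3LYP-D3(BJ)/def2-SVP in the gas phase. At B3LYP-D3(BJ)/def2-SVP in the gas phase, enthalpy in place of electronic energy moves the barrier, counted from the separated molecules, by 0.8 kcal/mol: the two values count as about the same.

Then free energy with every mode harmonic, where I get a barrier of 34.2 kcal/mol in free energy (harmonic, 1 atm) above the separated molecules at ωB97M-V/def2-TZVP//B3LYP-D3(BJ)/def2-SVP in the gas phase. At B3LYP-D3(BJ)/def2-SVP in the gas phase, free energy (harmonic, 1 atm) in place of electronic energy raises the barrier, counted from the separated molecules, by 15.6 kcal/mol.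

The treatment of low modes after Grimme gives each vibration an entropy between that of a harmonic oscillator and that of a free rotor, nearer the rotor the softer the vibration, while zero-point energy and enthalpy stay harmonic. With that treatment, the saddle point stands at a barrier of 34.6 kcal/mol in free energy (low modes after Grimme, 1 atm) above the separated molecules at ωB97M-V/def2-TZVP//B3LYP-D3(BJ)/def2-SVP in the gas phase. At B3LYP-D3(BJ)/def2-SVP in the gas phase, free energy (low modes after Grimme, 1 atm) in place of electronic energy raises the barrier, counted from the separated molecules, by 16.0 kcal/mol.

One switch remains, the standard state. Harmonic free energy at the molar state comes to a barrier of 32.3 kcal/mol in free energy (harmonic, 1 M) above the separated molecules at ωB97M-V/def2-TZVP//B3LYP-D3(BJ)/def2-SVP in the gas phase. At B3LYP-D3(BJ)/def2-SVP in the gas phase, free energy (harmonic, 1 M) in place of electronic energy raises the barrier, counted from the separated molecules, by 13.7 kcal/mol. The Grimme treatment at the molar state comes to a barrier of 32.7 kcal/mol in free energy (low modes after Grimme, 1 M) above the separated molecules at ωB97M-V/def2-TZVP//B3LYP-D3(BJ)/def2-SVP in the gas phase. At B3LYP-D3(BJ)/def2-SVP in the gas phase, free energy (low modes after Grimme, 1 M) in place of electronic energy raises the barrier, counted from the separated molecules, by 14.1 kcal/mol.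

That covers the saddle point, and the end of the path is the last question.

The step has a reaction energy of -12.9 kcal/mol in electronic energy between the minima at the two ends of the path at ωB97M-V/def2-TZVP//B3LYP-D3(BJ)/def2-SVP in the gas phase.

The path also shows a reaction energy of -4.9 kcal/mol in electronic energy between the minima at the two ends of the path at B3LYP-D3(BJ)/def2-SVP in the gas phase.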